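`C/[C:4]([N:1]=[C:9]=O)=[CH:8]\N`

Which ring do you watch in this step? The ring of four reacting atoms at the saddle point, C4, N1, C9 and C8, in this reaction: `C/[C:4]([N:1]=[C:9]=O)=[CH:8]\N>>C[C:4]1=[N:1][C:9](=O)[CH:8]1N`. A carbon-carbon bond forms, a carbon-nitrogen single bond becomes a double bond, a carbon-carbon double bond becomes a single bond and a carbon-nitrogen double bond becomes a single bond: this step and the other members of its class, steps that start from one molecule, taken from a public data set and computed anew, share this pattern of bonds. For the class it counts which bonds change and which of them share an atom, nothing else in the molecule; no member has more than 10 non-hydrogen atoms.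

What do you start from? One open-chain molecule, `C/[C:4](=[CH:8]\N)[N:1]=[C:9]=O`. Its C4 carries a methyl group and is joined to C8 by a double bond. C8 carries an amino group and one hydrogen. Where is the isocyanate group? It stands on C4 through N1: N1 is double-bonded to C9, and C9 is double-bonded to oxygen. Which atoms become bonded? C8 and C9, which the drawing of the reactant leaves unbonded. C8-C9 forms. C4-C8 drops to a single bond, C4-N1 rises to a double bond, and N1-C9 drops to a single bond. What is new in the product, `C[C:4]1=[N:1][C:9](=O)[CH:8]1N`? It has a ring closed by C8-C9. In that ring C4 bears the methyl group and a double bond to N1, C9 is a carbonyl carbon bonded to N1 and C8, and C8 is a saturated carbon bearing the amino group and its hydrogen.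

The two barriers are taken from the minimum at the reactant end of the path; one level serves throughout, B3LYP-D3(BJ)/def2-SVP in the gas phase, for geometries and harmonic frequencies too; in this class one molecule passes through the saddle point. A barrier with zero-point energy is the electronic barrier plus the change in the energy that vibrations retain at absolute zero. The electronic barrier of this step, 40.8 kcal/mol, becomes 39.6 kcal/mol with zero-point energy: the correction amounts to -1.2 kcal/mol. 190 steps counted for the class: a median correction of -0.9 kcal/mol, four in five between -1.7 kcal/mol and -0.4 kcal/mol; this step's correction lies inside that range. To estimate a further step of this class, take 0.9 kcal/mol off its electronic barrier and expect to be within 0.8 kcal/mol, as for at least four in five counted steps. Here: 40.8 kcal/mol less 0.9 kcal/mol leaves 39.9 kcal/mol, against 39.6 kcal/mol computed: 0.3 kcal/mol apart, inside the margin.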